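`CCc1ccc[n:1][c:9]1[N:7]=[N+:6]=[N-:5]>>CCc1ccc[n:1]2[c:9]1[n:7][n:6][n:5]2`

`Brc1ccc[n:1][c:9]1[N:7]=[N+:6]=[N-:5]>>Brc1ccc[n:1]2[n:5][n:6][n:7][c:9]12`

The two reactions drawn here belong to one class: read from left to right, each is an azide-tetrazole ring closure.

The ethyl member and the bromo member differ at one position: the ring carbon that carries an ethyl group in the ethyl member carries a bromine atom in the bromo member. Each reactant is a pyridine ring with an azide group on C9, the ring carbon bonded to the ring nitrogen N1. The azide chain runs from C9 through N7 and N6 to the terminal N5, with a positive formal charge on N6 and a negative one on N5. In both reactions one new bond is drawn, N1-N5, and no bond breaks. This bond closes a five-membered ring of N1, C9, N7, N6 and N5. N1 becomes a bridgehead atom with three ring bonds, and neither product carries formal charges as drawn. The changed group neither gains nor loses a bond. Its ring carbon is bonded directly to C9, so the group stands next to an atom of the new ring and two ring bonds away from N1. Each product is a fused bicycle, in which the tetrazole ring and the six-membered ring share the N1-C9 bond.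

At 1.0 kcal/mol or less a gap counts as too close to call; the kind of energy and the medium stay the same throughout: electronic energy, in the gas phase; the zero of both barriers is the reactant at its lowest located minimum; the geometries come from B3LYP-D3(BJ)/def2-SVP for both levels. The barriers at M06-2X/def2-TZVP are 22.7 kcal/mol for the ethyl member and 23.8 kcal/mol for the bromo member; the gap is 1.1 kcal/mol, and the lower barrier is the ethyl member's. At ωB97M-V/def2-TZVP the barrier is 19.3 kcal/mol for the ethyl member and 20.4 kcal/mol for the bromo member; the gap is 1.1 kcal/mol, and the lower barrier is the ethyl member's. The change from M06-2X/def2-TZVP to ωB97M-V/def2-TZVP moves the ethyl member's barrier by -3.4 kcal/mol and the bromo member's by -3.4 kcal/mol; the gap, the bromo member's barrier less the ethyl member's, stays at +1.1 kcal/mol: no move, to the tenth. Over 424 counted pairs, made of 368 reactions of this class, barriers move by 3.5 kcal/mol in the median, gaps by 0.1 kcal/mol, each taken without its sign; in eight of ten pairs the gap moves by 0.1 kcal/mol at most; where the gap is called at M06-2X/def2-TZVP, in 58 pairs, the order holds at ωB97M-V/def2-TZVP in 51, turns in none and is too close to call in 7; this pair is among those counted. With a further pair of the class in view, take the gap at M06-2X/def2-TZVP as the estimate of the gap at ωB97M-V/def2-TZVP, usually to within 0.1 kcal/mol; against a gap's 0.1 kcal/mol, a barrier's own median move is 3.5 kcal/mol: twice as much or more; none of these numbers says how accurate either level is. Worked on this pair: a move of 0.0 kcal/mol, within the 0.1 kcal/mol that eight of ten keep; the pair's order holds: the ethyl member has the lower barrier at M06-2X/def2-TZVP and at ωB97M-V/def2-TZVP.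

How often such an estimate holds was counted on some computed cases of the class; for further cases it may hold less often.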